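`C=C[N:5]=[N+:6]=[N-:4].c1coc([C:9]#[CH:3])n1`

The bonds to be made are N5-C3 and N4-C9, and no bond has to break, in the step `C=C[N:5]=[N+:6]=[N-:4].c1coc([C:9]#[CH:3])n1>>C=C[n:5]1[n:6][n:4][c:9](-c2ncco2)[cH:3]1`. Take nothing on trust; read the drawing atom by atom. In `C=C[N:5]=[N+:6]=[N-:4]` a vinyl group is attached to N5, and the chain runs N5, N6, N4, with a positive formal charge on N6 and a negative one on N4. N4 is the terminal nitrogen, and no nitrogen of the chain carries hydrogen. In `[CH:3]#[C:9]c1ncco1` C3 and C9 are joined by a triple bond; C3 carries the hydrogen, and C9 carries a five-membered ring holding one oxygen and one nitrogen. The drawing of `C=C[n:5]1[cH:3][c:9](-c2ncco2)[n:4][n:6]1` has a new five-membered ring of N5, N6, N4, C9 and C3, three nitrogens and two carbons; N4 is bonded to the carbon with the ring substituent, N5 to the carbon with the hydrogen. The step drawn here, read from left to right, is a 1,3-dipolar cycloaddition of an azide to an alkyne. N5-N6, N6-N4 and C3-C9 link the same atoms on both sides of the arrow.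

Two conventions come next. The bond orders are of Wiberg's kind, in the IAO basis. The level is B3LYP-D3(BJ)/def2-SVP in the gas phase and the energies are given in electronic energy, unless something else is named; a barrier is counted from the complex of the two partners.

Where does the transition state lie on the way? The transition state lies at 32% of the stretch of the path in which the bonds change. How far have the two forming bonds moved there? The two forming bonds have made 21% of their change in bond order at the transition state, on average: by that measure (under 40% early, over 60% late) it is early; where it lies on the way, in per cent of the stretch, is another measure. Is either of N5-C3 and N4-C9 in front at that point? At the transition state, N5-C3 and N4-C9 are about equally far along. How high is that saddle point? The calculation finds a 20.7 kcal/mol barrier at B3LYP-D3(BJ)/def2-SVP in the gas phase, in electronic energy, above the complex of the two partners. Beside it stands a 24.1 kcal/mol barrier at ωB97M-V/def2-TZVP//B3LYP-D3(BJ)/def2-SVP in the gas phase, in electronic energy, above the complex of the two partners.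

Do N5-C3 and N4-C9 change together along the path, or one after the other? Along the path N5-C3 and N4-C9 change together. Along the path the bonds change in one stage. At what point is each of them half changed? N5-C3 is half changed at 56% of the stretch of the path in which the bonds change, and N4-C9 is half changed at 58% of that stretch.

What separates N5 from C3, and N4 from C9, past the saddle point? 51% into the stretch of the path in which the bonds change, the electronic energy at B3LYP-D3(BJ)/def2-SVP in the gas phase stands at 15.0 kcal/mol above the complex of the two partners; N5-C3 is 1.96 Å long (bond order 0.55), N4-C9 is 2.00 Å long (0.54). And the same two pairs further along? 96% into that stretch the energy stands at -45.1 kcal/mol; N5-C3 is 1.47 Å long (bond order 1.16), N4-C9 is 1.46 Å long (1.19). Yet the path goes on beyond the point at 96% of that stretch: the energy there is still 23.0 kcal/mol above the minimum at the product end of the path. The step as a whole carries a -68.1 kcal/mol reaction energy at B3LYP-D3(BJ)/def2-SVP in the gas phase, in electronic energy, between the minima at the two ends of the path.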